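Which bonds change, and between which labelled atoms, in the step `FC(F)(F)c1ccc(/[CH:9]=[CH:2]/[O:1][CH2:8][C:6]#[CH:3])cc1>>FC(F)(F)c1ccc([C@@H:9]([CH:3]=[C:6]=[CH2:8])[CH:2]=[O:1])cc1`, and what does each reacting atom bear in the product?

On the left, C9 carries one hydrogen and a benzene ring with a trifluoromethyl group para to the point of attachment, and a double bond joins C9 to C2. C2 carries one hydrogen and the ether oxygen O1, and the aryl ring and O1 stand trans across the C9-C2 double bond. O1 links on to the methylene carbon C8, which is bonded to C6. A triple bond joins C6 to the terminal carbon C3, which carries one hydrogen. C9, C2, O1, C8, C6 and C3 make up an open chain of six atoms.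

The step drawn here, read from left to right, is a propargyl Claisen-type [3,3]-sigmatropic rearrangement to an allene.

The two ends of that chain are joined: C9-C3 forms, a new carbon-carbon bond. At the other side of the chain, O1-C8 breaks, and the oxygen is parted from the methylene carbon. In the same step, C2-O1 rises to a double bond and C9-C2 drops to a single bond. C8-C6 rises to a double bond, and C6-C3, a triple bond on the left, is a double bond on the right. One bond forms, one breaks, and the other four change order. At the saddle point, the six reacting atoms form a ring.

What is new in the product `[CH2:8]=[C:6]=[CH:3][C@@H:9]([CH:2]=[O:1])c1ccc(C(F)(F)F)cc1` is an aldehyde at C2 and an allene running from C3 through C6 to C8, whose methylene end keeps its two hydrogens. C9 is now a stereocentre, drawn as one configuration, bearing hydrogen, the aryl ring, the aldehyde carbon and the allene carbon C3.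

B3LYP-D3(BJ)/def2-SVP, gas phase, for energies, geometries and harmonic frequencies alike; in this class one molecule passes through the saddle point, and both barriers count from the reactant at its lowest located minimum.

Zero-point energy is what a molecule's vibrations keep at absolute zero; a barrier takes in its change from starting point to saddle point.

27.1 kcal/mol in electronic energy, 25.0 kcal/mol with zero-point energy: a correction of -2.1 kcal/mol.

177 reactions counted for the class: a median correction of -1.8 kcal/mol, four in five between -2.0 kcal/mol and -1.1 kcal/mol.

A margin of 0.7 kcal/mol around the electronic barrier less 1.8 kcal/mol took in at least four in five of these reactions: keep it for a further reaction.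

For this reaction the median correction gives 25.3 kcal/mol, the computed barrier 25.0 kcal/mol: a gap of 0.3 kcal/mol, inside the margin.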